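`Fc1ccccc1[C:6]#[N+:2][S-:4].c1csc([CH:3]=[CH2:5])n1>>Fc1ccccc1[C:6]1=[N:2][S:4][C@H:3](c2nccs2)[CH2:5]1`

`CCC[C:6]#[N+:2][S-:4].c1csc([CH:3]=[CH2:5])n1>>CCC[C:6]1=[N:2][S:4][C@@H:3](c2nccs2)[CH2:5]1`

The pair shown is made of two reactions of a single class: from left to right as drawn, a 1,3-dipolar cycloaddition of a nitrile sulfide to an alkene each time.

The single change between the two structures is the group on C6: the 2-fluorophenyl member carries a benzene ring with fluorine on the carbon next to the point of attachment, and the propyl member carries an unbranched chain of three carbons. The left-hand side of each reaction holds two molecules. One is the nitrile sulfide, in which C6 is triple-bonded to N2, N2 is bonded to S4, N2 bears a positive formal charge and S4 a negative one. The other, common to both members, is a vinyl group on a thiazole ring: C3 carries the ring and one hydrogen, C5 is the methylene end, and C5-C3 is a double bond. The right-hand side holds a single molecule with a five-membered ring. Its ring atoms run C6, N2, S4, C3, C5 and back to C6. Two bonds are new on this side: C6-C5 forms and S4-C3 forms. C5-C3 drops to a single bond. C6-N2 is drawn here as a double bond, and the formal charges on N2 and S4 are gone. On the left-hand side the changed group is bonded directly to C6, an end of the nitrile sulfide; on the right-hand side it is bonded to C6 as a ring carbon, so on both sides it sits on an atom whose bonds change.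

Lower means more negative or less positive, and a lower member is named only where the two differ by more than 1.0 kcal/mol; for both members the reaction energy is taken between the separate, relaxed molecules of the two sides, right-hand side less left-hand side; the structures of reactants and products were optimised once, at B3LYP-D3(BJ)/def2-SVP, and both levels use them; what is compared throughout is the electronic reaction energy in the gas phase.

For the reaction energy at B3LYP/def2-SVP the calculation returns -33.1 kcal/mol for the 2-fluorophenyl member and -32.0 kcal/mol for the propyl member: a difference of 1.1 kcal/mol, and the 2-fluorophenyl member lies lower.

The reaction energies at B3LYP-D3(BJ)/def2-SVP are -43.1 kcal/mol (the 2-fluorophenyl member) and -42.0 kcal/mol (the propyl member): the 2-fluorophenyl member is lower in reaction energy by 1.1 kcal/mol.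

The difference, the propyl member's reaction energy less the 2-fluorophenyl member's, is itself a reaction energy: that of a formal exchange, the propyl member's reaction run forwards and the 2-fluorophenyl member's run backwards.

Between B3LYP/def2-SVP and B3LYP-D3(BJ)/def2-SVP the shifts in reaction energy are -10.0 kcal/mol for the 2-fluorophenyl member, -10.0 kcal/mol for the propyl member; the difference is +1.1 kcal/mol both times: unchanged to the tenth.

From 621 reactions of this class 1,131 pairs were formed and counted: 0.9 kcal/mol is the median size of a difference's change, 10.1 kcal/mol that of a reaction energy's shift; in eight pairs out of ten the change is 1.9 kcal/mol or less; ranking is possible at B3LYP/def2-SVP for 879 pairs: at B3LYP-D3(BJ)/def2-SVP the ranking comes out the same in 792, opposite in 6, too close to call in 81; this pair was itself counted.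

Given a further pair from this class, take the difference as it stands at B3LYP/def2-SVP and use that value at B3LYP-D3(BJ)/def2-SVP: eight pairs out of ten stay within 1.9 kcal/mol; of the 879 ranked pairs the ranking survives in 792; the 0.9 kcal/mol of a difference compares with 10.1 kcal/mol for a reaction energy on its own: at least double; agreement between the two settings is counted; the accuracy of either level is a separate matter.

The rule holds exactly here: the difference is the same to the tenth at both settings; the 2-fluorophenyl member stays the lower member, at B3LYP/def2-SVP and at B3LYP-D3(BJ)/def2-SVP.

How often such an estimate holds was counted on some computed cases of the class; for further cases it may hold less often.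

With the geometries unchanged, a better level, ωB97M-V/def2-TZVP, gives reaction energies of -51.1 kcal/mol for the 2-fluorophenyl member and -48.9 kcal/mol for the propyl member.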